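What the forecaster had in front of it was a pair of drawings and a list of the bonds that change. It had the level of theory and the medium, but no energy, no distance and no bond order from the calculation.

The drawings are quickly read. The starting material is `[H]/N=C/OCCO`, with labels `[H]/[N:4]=[CH:8]/OCCO`. Carbon C8 carries the hydrogen H8, a double bond to the nitrogen N4, and an oxygen that leads on to a two-carbon chain ending in a hydroxyl group. The product is `N[C-]=[O+]CCO`, with labels `OCC[O+]=[C-:8][NH2:4]`. There H8 sits on nitrogen, C8 is drawn with a formal negative charge and the neighbouring oxygen with a formal positive one. C8-H8 breaks and N4-H8 forms. The hydrogen moves from one atom to its direct neighbour, and the reacting atoms H8, C8 and N4 make a ring of three atoms at the transition state.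

From that much the forecaster reasoned that the imidate should lie below the carbene-like product in energy. It reasoned that a hydrogen bridging two adjacent heavy atoms on such an energy-demanding route should give a late saddle point. It therefore expected the bond from H8 to carbon to be stretched past its normal length, and it expected H8 to stand somewhat closer to N4 than to C8. On the barrier, the forecaster thought that donation from the alkoxy oxygen and from the nitrogen into C8 would ease the shift. Even so, it expected a hydrogen shift of this kind to be among the most demanding rearrangements of a single molecule.

Now to the optimised structures, geometry before energy. The carbon-hydrogen bond starts from a C8-H8 distance of 1.10 Å at the reactant end of the path, and the saddle point has a C8-H8 distance of 1.29 Å at the transition state. The forecast of 1.38 Å for C8-H8 is 0.09 Å longer than the calculated value and counts as a hit. The bond to nitrogen ends as an N4-H8 distance of 1.03 Å at the product end of the path, and on the way the saddle point shows an N4-H8 distance of 1.29 Å at the transition state. On this distance, the forecast of 1.28 Å for N4-H8 is 0.01 Å shorter than the calculated value and counts as a hit.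

Distances say where the hydrogen is. How much bonding it has to each neighbour is a separate question, and for that a convention is needed: charges are IAO charges and bond orders are Wiberg bond orders in the IAO basis, at B3LYP-D3(BJ)/def2-SVP. The migrating hydrogen is found with a bond order of 0.50 for C8-H8 at the transition state and a bond order of 0.41 for N4-H8. The link between the two heavy atoms has a bond order of 1.44 for C8-N4. Counted as shares of the whole change, C8-H8 has made 48% of its change in bond order, and N4-H8 has made 47% of its change in bond order. As to the course of the path, along the path the bonds change in one stage. Where the saddle point stands between the two ends: the blind forecast that the transition state would be late does not hold: the transition state is central.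

That leaves the cost of getting there. For all energies, barriers are counted from the minimum at the reactant end of the path; unless something else is named they are given in electronic energy, in the gas phase, at M06-2X/def2-TZVP//B3LYP-D3(BJ)/def2-SVP. The product end of the path comes with a reaction energy of 35.3 kcal/mol in electronic energy between the minima at the two ends of the path at M06-2X/def2-TZVP//B3LYP-D3(BJ)/def2-SVP in the gas phase. Checked with three functionals, the barrier in electronic energy above the minimum at the reactant end of the path in the gas phase, always with the saddle point and the minima on both sides as optimised at B3LYP-D3(BJ)/def2-SVP, comes to 84.6 kcal/mol at B3LYP-D3(BJ)/def2-SVP, 82.3 kcal/mol at ωB97M-V/def2-TZVP and 84.0 kcal/mol at M06-2X/def2-TZVP. For the height of the climb, the blind forecast of 68.0 kcal/mol for the barrier in electronic energy above the minimum at the reactant end of the path at M06-2X/def2-TZVP//B3LYP-D3(BJ)/def2-SVP in the gas phase lies 16.0 kcal/mol under the calculated value.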